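Let us begin with what the forecaster had on the board: the structures, the bonds that change, the level and the medium, and not one number from the calculation. No energy, no length and no bond order was in view.

Here is the step as we draw it: `C[C@H:2](F)[CH2:6][O:8][CH:1]=[O:3]>>C[C:2](F)=[CH2:6].[O:8]=[CH:1][OH:3]`.

As drawn, from left to right, this step is an ester pyrolysis (syn elimination of an acid from a carboxylic or carbonic ester).

Let us walk along the left-hand structure. C2 bears a methyl group, a fluorine, H2 and C6. C6 is a methylene carbon joined to O8, and O8 is joined to C1, the carbon of the formate group. C1 carries a hydrogen and a double bond to O3. On the right we see two molecules, `C=C(C)F` and `O=CO`.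

Comparing the two sides, we can count what must happen. H2 leaves C2 and ends on O3, so H2-O3 forms and H2-C2 breaks. C6-O8 breaks as well. C2-C6 rises to a double bond, O8-C1 rises to a double bond, and C1-O3 drops to a single bond. Traced on the board, H2, C2, C6, O8, C1 and O3 make a closed path of six atoms.

From here we follow the forecaster. The forecaster reasoned that C6-O8 and H2-C2 would both have to loosen in the same transition state. It expected the forming H2-O3 bond and the incipient double bond to repay only part of that cost. The forecaster thought that the primary carbon C6 would support positive charge poorly. It expected the fluorine on C2 to make that charge harder to bear, and it thought that H2 would transfer somewhat more readily. The forecaster reasoned that the formate hydrogen would leave the carbonyl oxygen slightly less basic, so that the transfer would gain little help. The forecaster judged these effects together and wrote down one figure for the barrier.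

The forecaster pictured C6-O8 as stretched and partly broken at the saddle point. It expected H2 to sit roughly midway between C2 and O3. It guessed a length for C6-O8 and one for H2-O3. It judged that both bonds would have come about equally along their changes. The forecaster concluded that the transition state would be central.

Now we turn to the calculation. The optimised reactant has H2-C2 measuring 1.10 Å at the reactant end of the path and C6-O8 measuring 1.43 Å. The saddle point shows C6-O8 measuring 2.02 Å at the transition state. The forecast of 2.00 Å for C6-O8 was 0.02 Å too short, which counts as a hit.

On the side of the migrating hydrogen the structure has H2-C2 measuring 1.31 Å, beside H2-O3 measuring 1.31 Å. The forecast of 1.30 Å for H2-O3 was 0.01 Å too short, which counts as a hit. Next comes H2-O3 measuring 0.98 Å at the product end of the path.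

Lengths are one view of the saddle point, and bond orders are another. By bond order is meant the Wiberg bond order in the IAO basis, by charge the IAO charge, at B3LYP-D3(BJ)/def2-SVP. The calculation finds H2-O3 with a bond order of 0.36 at the transition state, H2-C2 with a bond order of 0.45 and C6-O8 with a bond order of 0.37. The bond order of H2-C2 at the transition state, 0.45, is larger than that of C6-O8, 0.37. Around the ring we also meet C2-C6 with a bond order of 1.33 at the transition state, O8-C1 with a bond order of 1.49 and C1-O3 with a bond order of 1.44. The optimised geometry has an angle H2-C2-C6-O8 of -15° at the transition state.

How far has each bond come? H2-O3 has made 45% of its change in bond order at the transition state; H2-C2 has made 52% of its change in bond order; C6-O8 has made 60% of its change in bond order. The three forming and breaking bonds have made 53% of their change in bond order on average, and we note a synchronicity of 0.92 at the transition state. Along the path the bonds change in one stage. The blind forecast that the transition state would be central holds: the transition state is central.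

That leaves the question of height. Energies are given in enthalpy at PBE0-D3(BJ)/def2-TZVP//B3LYP-D3(BJ)/def2-SVP in the gas phase, unless something else is named, and a barrier is counted from the reactant at its lowest located minimum. The calculation puts the balance of the step at a reaction energy of 12.7 kcal/mol in enthalpy between the separate, relaxed molecules of the two sides at PBE0-D3(BJ)/def2-TZVP//B3LYP-D3(BJ)/def2-SVP in the gas phase. For the climb to the saddle point we have a barrier in enthalpy above the reactant at its lowest located minimum at PBE0-D3(BJ)/def2-TZVP//B3LYP-D3(BJ)/def2-SVP in the gas phase that comes to 50.6 kcal/mol. The blind forecast of 45.0 kcal/mol for the barrier in enthalpy above the reactant at its lowest located minimum at PBE0-D3(BJ)/def2-TZVP//B3LYP-D3(BJ)/def2-SVP in the gas phase was 5.6 kcal/mol too low.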